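A: The forecaster thought of a retro-Diels-Alder extrusion of carbon dioxide the moment it saw this lactone.

B: What does the drawing offer for that?

A: The reactant `CC(=O)O[C:9]1=[CH:7][CH2:3][O:4][C:1](=O)[CH2:6]1` is a six-membered ring. It holds one ring double bond, C9-C7, and C9 bears the acetate group. C1 is the lactone carbonyl carbon, joined to O4 on one side and to C6 on the other. O4 is joined to C3, and C3 is joined to C7.

B: Which bonds have to go?

A: C6-C1 breaks and C3-O4 breaks. The products are `[CH2:3]=[CH:7][C:9](=[CH2:6])OC(C)=O` and `O=[C:1]=[O:4]`. In the same step C6-C9 rises to a double bond, C7-C3 rises to a double bond, O4-C1 rises to a double bond, and C9-C7 drops to a single bond.

B: How did the forecaster picture that motion?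

A: It reasoned that six electrons would move around the ring in one thermally allowed motion.

B: What height would that motion need?

A: The forecaster reasoned that the step would be demanding. It expected two strong sigma bonds to be stretched at once, with the gain in pi bonding arriving only late. It thought the acetate group on C9 should lower the climb a little, and it expected no dramatic effect. It guessed one figure for the barrier from these thoughts.

B: And the two breaking bonds?

A: The forecaster judged C3-O4 to be the weaker and more polarizable of the two. It expected the developing carbonyl character at C1 to assist that cleavage. It guessed a length for each bond at the transition state, with C3-O4 the longer of the pair.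

B: And the overall look of the saddle point?

A: The forecaster pictured the bonds stretched past the midpoint and short of the products. It concluded that the transition state should be central.

B: Now to the calculation. How high is the climb?

A: For the energies, barriers are counted from the minimum at the reactant end of the path; unless something else is named they are given in electronic energy, in the gas phase, at B3LYP-D3(BJ)/def2-TZVP//B3LYP-D3(BJ)/def2-SVP. The calculation gives a 34.9 kcal/mol barrier in electronic energy above the minimum at the reactant end of the path at B3LYP-D3(BJ)/def2-TZVP//B3LYP-D3(BJ)/def2-SVP in the gas phase. The blind forecast of 40.0 kcal/mol for the barrier in electronic energy above the minimum at the reactant end of the path at B3LYP-D3(BJ)/def2-TZVP//B3LYP-D3(BJ)/def2-SVP in the gas phase lies 5.1 kcal/mol over the calculated value.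

B: What about the step as a whole?

A: It comes with a -4.6 kcal/mol reaction energy in electronic energy between the minima at the two ends of the path at B3LYP-D3(BJ)/def2-TZVP//B3LYP-D3(BJ)/def2-SVP in the gas phase.

B: Is there anything between the two ends?

A: The path has a single stage. At its saddle point the calculation finds a single imaginary frequency of 477i cm-1. C6-C1 makes up 50% of the stretching of the two breaking bonds in the imaginary mode, and C3-O4 makes up 50% of the stretching of the two breaking bonds in the imaginary mode.

B: Take C6-C1.

A: The path starts with C6-C1 measuring 1.52 Å at the reactant end of the path, and the saddle point has C6-C1 measuring 1.74 Å at the transition state. The forecast of 2.15 Å for C6-C1 is 0.41 Å longer than the calculated value.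

B: Now C3-O4.

A: The same path opens with C3-O4 measuring 1.43 Å at the reactant end of the path, and the optimised saddle point has C3-O4 measuring 2.21 Å at the transition state. As for that distance, the forecast of 2.25 Å for C3-O4 is 0.04 Å longer than the calculated value and counts as a hit.

B: What lies beyond the distances?

A: Bond orders are Wiberg bond orders in the IAO basis and charges are IAO charges, at B3LYP-D3(BJ)/def2-SVP. The saddle point carries a bond order of 0.64 for C6-C1 at the transition state and a bond order of 0.27 for C3-O4. Around the ring stand a bond order of 1.24 for C6-C9 and a bond order of 1.54 for C7-C3. Next to them come a bond order of 1.51 for O4-C1 and a bond order of 1.34 for C9-C7.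

B: And the charges on the atoms of the carbon-oxygen bond that breaks?

A: O4 carries -0.33 e on O4 at the reactant end of the path, and the saddle point has -0.45 e on O4 at the transition state. For C3 the pair is -0.04 e on C3 at the reactant end of the path and -0.10 e on C3 at the transition state.

B: How far has each breaking bond come?

A: C6-C1 has made 33% of its change in bond order, and C3-O4 has made 71% of its change in bond order. The two breaking bonds have made 52% of their change in bond order on average.

B: And the place of the saddle point on the path?

A: The blind forecast that the transition state would be central holds: the saddle point is central. B3LYP-D3(BJ)/def2-TZVP puts this step's barrier too low: on the same geometries ωB97M-V/def2-TZVP gives 43.1 kcal/mol.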